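`COC(OC)[C@:8]12[CH:2]=[CH:5][C@H:11]([CH:3]=[CH:10]1)[CH2:7][CH2:1]2`

Bridgehead C8 carries a dimethoxymethyl group, two methoxy groups on one carbon, and the opposite bridgehead C11 carries a single hydrogen. The step as drawn: `COC(OC)[C@:8]12[CH:2]=[CH:5][C@H:11]([CH:3]=[CH:10]1)[CH2:7][CH2:1]2>>COC(OC)[c:8]1[cH:2][cH:5][cH:11][cH:3][cH:10]1.[CH2:7]=[CH2:1]`. The step drawn here, read from left to right, is a retro-Diels-Alder loss of an alkene from a bicyclooctadiene to an arene. Working through the reactant for myself: C8 and C11 are linked by three bridges. Two of them are alkene bridges, one through the C2-C5 double bond and one through the C3-C10 double bond. The third is saturated, with two methylene carbons: C1 sits on C8 and C7 sits on C11. The bonds that break are C8-C1 and C11-C7, and that releases the saturated bridge as ethene. C7-C1 rises to a double bond, with C1 and C7 each a methylene end. C8-C2, C8-C10, C5-C11 and C11-C3 gain double-bond character, while C2-C5 and C3-C10 go from drawn double bonds to bonds of the new ring. The other product has a new benzene ring through C8, C2, C5, C11, C3 and C10, with the dimethoxymethyl group on C8 as its one substituent. Both barriers are electronic energies in the gas phase, counted from the reactant at its lowest located minimum, on geometries from B3LYP-D3(BJ)/def2-SVP. This step's barrier reads 28.7 kcal/mol at B3LYP/def2-SVP and 28.1 kcal/mol at B3LYP-D3(BJ)/def2-SVP, a move by -0.6 kcal/mol. Eight of ten of the 124 steps of its class computed alike show a move between -1.5 kcal/mol and -0.8 kcal/mol, with a median of -1.1 kcal/mol: this step lies over the upper end of that span. With the median of the class added, the barrier at B3LYP/def2-SVP met the one at B3LYP-D3(BJ)/def2-SVP within 0.4 kcal/mol in eight of ten or more of the counted steps; the same sum and allowance serve for a next step computed alike. If nothing is added, this step's barrier at B3LYP/def2-SVP is 0.6 kcal/mol off the one at B3LYP-D3(BJ)/def2-SVP; once the median is added the distance is 0.5 kcal/mol (the sum: 27.6 kcal/mol): outside the allowance. This step belongs to the 124 steps counted.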